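How high is the barrier for `CC(O[CH:6]=O)[C:7](=O)[CH2:9]O>>CC(O[C:6](=O)[CH2:9]O)[CH:7]=O`, and what does its transition state look like?

The forecaster's first thought on seeing these structures was that this would be a double group transfer inside one molecule. Let us read the drawing with that in mind. On the left, C6 is the formyl carbon of a formate ester and carries H6. Its ester oxygen leads to a methine carbon, and that carbon also bears the ketone carbon C7. C7 in turn carries C9, the carbon of a hydroxymethyl group. On the right, C9 sits on C6 and the former H6 sits on C7. The bonds C6-H6 and C9-C7 break, while C7-H6 and C9-C6 form.

The forecaster pictured these four atoms in one cyclic transition structure. It reasoned that an exchange of this kind would be strongly disfavoured orbitally. It argued that the hydrogen and the migrating carbon would have to bridge the same two carbons at once, and, mistakenly, that neither partner had lone pairs or pi systems placed to help: in fact C9 bears a hydroxyl oxygen with lone pairs, and C6 and C7 are both carbonyl carbons. The forecaster inferred its barrier from that orbital cost. The forecaster judged that the net change in bonding would be small. It concluded that a nearly thermoneutral concerted step should have a central transition state. H6 should be shared between its two carbons, and the bond to C9 should be stretched but still present. The forecaster inferred a length for C6-H6 and a length for C9-C7 from that picture.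

Now let us turn to the calculation. What follows is electronic energy at ωB97M-V/def2-TZVP on geometries from B3LYP-D3(BJ)/def2-SVP in the gas phase wherever nothing else is named, with each barrier counted from the minimum at the reactant end of the path. Take the two ends of the step first: they are separated by a reaction energy of 0.2 kcal/mol in electronic energy between the minima at the two ends of the path at ωB97M-V/def2-TZVP//B3LYP-D3(BJ)/def2-SVP in the gas phase. For the climb between them the calculation gives a barrier in electronic energy above the minimum at the reactant end of the path at ωB97M-V/def2-TZVP//B3LYP-D3(BJ)/def2-SVP in the gas phase that comes to 87.3 kcal/mol. The blind forecast of 65.0 kcal/mol for the barrier in electronic energy above the minimum at the reactant end of the path at ωB97M-V/def2-TZVP//B3LYP-D3(BJ)/def2-SVP in the gas phase was 22.3 kcal/mol too low.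

Next comes the saddle point, which has a single imaginary frequency of 914i cm-1. In that motion the hydrogen's new partner stands out: of the stretching of the four forming and breaking bonds in the imaginary mode, C7-H6 makes up 62%. Now the breaking bonds, one at a time. The optimised structures give C6-H6 measuring 1.11 Å at the reactant end of the path and C6-H6 measuring 1.25 Å at the transition state. The forecast of 1.35 Å for C6-H6 was 0.10 Å too long, which counts as a hit. For the carbon-carbon bond on the breaking side, the same structures give C9-C7 measuring 1.53 Å at the reactant end of the path and C9-C7 measuring 2.21 Å at the transition state. The forecast of 2.05 Å for C9-C7 was 0.16 Å too short. The forming bonds show C7-H6 measuring 1.51 Å and C9-C6 measuring 1.96 Å. Then come C7-H6 measuring 1.12 Å at the product end of the path and C9-C6 measuring 1.53 Å.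

So how far has each bond come? The charges are IAO charges and the bond orders are of Wiberg's kind, in the IAO basis, at B3LYP-D3(BJ)/def2-SVP. On the breaking side, the bond order of C9-C7 at the transition state, 0.24, is smaller than that of C6-H6, 0.56. On the forming side, the bond order of C9-C6 at the transition state, 0.48, is larger than that of C7-H6, 0.27. Counted as progress, C9-C7 has made 75% of its change in bond order at the transition state, while C9-C6 has made 50% of its change in bond order. Likewise, C6-H6 has made 38% of its change in bond order, while C7-H6 has made 31% of its change in bond order. On average the four forming and breaking bonds stand at 48% of their change in bond order, with a synchronicity of 0.80 at the transition state. The path runs in one stage, and along the path C9-C7 changes before C6-H6. The blind forecast that the transition state would be central holds: this is a central transition state.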